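Question: for the step `COC(=O)[C@:1]12[C@@H](Cl)[C@H](C)[C@H:9]([CH:3]=[CH:5]1)[O:4][C:2]2=O>>COC(=O)[C:1]1=[CH:5][CH:3]=[CH:9][C@@H](C)[C@@H]1Cl.O=[C:2]=[O:4]`, which bonds change, where does the transition state lie and how high is the barrier?

C1 carries the ester group and is bonded to the lactone carbonyl carbon C2, to the alkene carbon C5 and to the carbon that bears the chlorine. C9 carries the lactone oxygen O4 and is bonded to the alkene carbon C3 and to the carbon that bears the methyl group. C3 and C5 share a double bond, and the lactone bridge O4-C2 spans C1 and C9. As drawn, from left to right, this step is a retro-Diels-Alder loss of carbon dioxide from the bicyclic adduct of a 2-pyrone and an alkene.

Comparing the two sides of the drawing, two bonds break: C1-C2 and C9-O4. O4 and C2 leave as carbon dioxide, and O4-C2 rises to a double bond. In the ring that stays behind, C1-C5 rises to a double bond, C3-C9 rises to a double bond, and C5-C3 drops to a single bond.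

The forecaster reasoned that the two breaking bonds would not be equivalent. It expected cleavage of C1-C2 to leave partial radical or allylic character at C1, stabilized by the neighbouring double bond and the ester carbonyl. The forecaster judged C9-O4 to be polar and relatively weak. It reasoned that carbon-oxygen cleavage should lead because the oxygen would gain lone pair stabilization in the forming carbon dioxide, so C9-O4 should change before C1-C2. The forecaster inferred a central transition state from the conjugated diene in the product. The path should run in a single stage through one transition state. The forecaster guessed a barrier height from comparable steps.

In what follows, energies are given in electronic energy at B3LYP-D3(BJ)/def2-SVP in the gas phase, unless something else is named, and a barrier is counted from the minimum at the reactant end of the path. For the bonds, charges are IAO charges and bond orders are Wiberg bond orders in the IAO basis.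

The bonds to watch are C1-C2 and C9-O4. At 26% of the stretch of the path in which the bonds change the electronic energy at B3LYP-D3(BJ)/def2-SVP in the gas phase is 21.4 kcal/mol above the minimum at the reactant end of the path, with C1-C2 at 1.65 Å (bond order 0.79), C9-O4 at 1.88 Å (0.62).

Where does the transition state lie? The transition state comes at 50% of the stretch of the path in which the bonds change. The blind forecast that the transition state would be central holds: the two breaking bonds have made 53% of their change in bond order at the transition state, on average: by that measure (under 40% early, over 60% late) it is central; where it lies on the way, in per cent of the stretch, is another measure.

Do C9-O4 and C1-C2 change together or one after the other? C9-O4 reaches half of its change at 40% of the stretch of the path in which the bonds change, and C1-C2 reaches half of its change at 55% of that stretch. C9-O4 is further along than C1-C2 at the transition state. The blind forecast that C9-O4 would change before C1-C2 along the path has the numbers leaning in its favour: they put C9-O4 ahead, though not by enough on every measure for a firm call.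

How high is the barrier? The calculation gives a 36.1 kcal/mol barrier in electronic energy above the minimum at the reactant end of the path at ωB97M-V/def2-TZVP//B3LYP-D3(BJ)/def2-SVP in the gas phase. The path's own profile has a 29.0 kcal/mol barrier in electronic energy above the minimum at the reactant end of the path at B3LYP-D3(BJ)/def2-SVP in the gas phase. The blind forecast of 31.0 kcal/mol for the barrier in electronic energy above the minimum at the reactant end of the path at B3LYP-D3(BJ)/def2-SVP in the gas phase lies 2.0 kcal/mol over the calculated value and counts as a hit.

On the form of the energy profile, the blind forecast that the path would run in one stage holds: the path runs in one stage.

Once more the bonds to watch are C1-C2 and C9-O4. At 99% of the stretch of the path in which the bonds change the electronic energy at B3LYP-D3(BJ)/def2-SVP in the gas phase is 6.3 kcal/mol above the minimum at the reactant end of the path, with C1-C2 at 2.42 Å (bond order 0.07), C9-O4 at 2.40 Å (0.03). The point at 99% of that stretch is not the path's end: its energy stands 27.2 kcal/mol above the minimum at the product end of the path. The step as a whole comes to a -20.9 kcal/mol reaction energy in electronic energy between the minima at the two ends of the path at B3LYP-D3(BJ)/def2-SVP in the gas phase.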